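A: The step reads `[Au+:1]<-1(<-[C:4](#[CH:5]1)CN[C:3](=[O:2])/C=C(\CC[C@H]1C(=CC[C@H]2C(C)(C)CCC[C@]12C)C)C)<-[P](C)(C(C)(C)C)C(C)(C)C>>[Au:1](<-[P](C(C)(C)C)(C)C(C)(C)C)/[CH:5]=[C:4]1\C[NH+]=[C:3]([O:2]1)/C=C(/C)CC[C@H]1C(C)=CC[C@H]2C(C)(C)CCC[C@]12C`. As the drawing has it, C4-O2 forms, and Au1-C4 breaks.

B: The step is the closure of a five-membered ring by an amide oxygen on a gold-bound alkyne. The amide has C3 bonded to O2 and to the nitrogen, and a methylene group links that nitrogen to C4.

A: What sits on Au1, and what else does the drawing carry?

B: The ligands on Au1 at the start include di-tert-butylmethylphosphine. The alkyne C4-C5 sits side-on on the same gold atom, and C5 bears a hydrogen. On its other side, C3 carries an alkenyl chain ending in a fused pair of carbon rings with methyl groups. The whole holds one positive charge overall, and the counterion was left out.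

A: In the end drawing, Au1 sits on C5, the phosphine stays on Au1, and the nitrogen bears a hydrogen and a double bond to C3. The origin of energies and coordinates is OrbMol v2 (a neural network potential). How far has O2 come towards C4 at the saddle, and how much of Au1-C4 is left?

B: C4-O2 moves from 2.15 Å at the top of the barrier to 1.46 Å in the final form. In the starting form Au1-C4 is 2.33 Å, at the top of the barrier 2.75 Å, in the final form 3.03 Å.

A: What happens to the gold on C5, and to the alkyne?

B: In the starting form Au1-C5 is 2.25 Å, at the top of the barrier 2.12 Å, in the final form 2.06 Å. C5-C4 is 1.22 Å in the starting form, 1.24 Å at the top of the barrier and 1.31 Å in the final form. The angle Au1-C5-C4 reads 107° at the top of the barrier, against 78° in the starting form and 127° in the final form.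

A: And the carbonyl?

B: O2-C3 is 1.23 Å in the starting form, 1.23 Å at the top of the barrier and 1.30 Å in the final form.

A: OrbMol v2 imitates ωB97M-V/def2-TZVPD; a small network taught at this level on similar steps corrected its electronic energies. What do the energies say?

B: Barriers count from the starting form, as gas-phase electronic energy. The step takes a climb of 14.4 kcal/mol to the saddle point. The barrier rests on one initial conformer. Counted from the start, the final form is 5.3 kcal/mol lower. The same profile carries a return barrier of 19.7 kcal/mol.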